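Bonds to make and break, read straight off the labels: `C[Si](C)(C)[C:8]([CH:1]=[CH2:7])=[CH2:6].N#C[C:3]#[C:4]C#N>>C[Si](C)(C)[C:8]1=[CH:1][CH2:7][C:3](C#N)=[C:4](C#N)[CH2:6]1`. As drawn, from left to right, this step is a Diels-Alder reaction with an alkyne as the dienophile. Two bonds form, C7-C3 and C6-C4, and no bond breaks outright. The other four changes are changes of order. C1-C8, a single bond in the diene, rises to a double bond. C7-C1 and C8-C6 each drop to a single bond. C3-C4 is a triple bond in the alkyne and a double bond in the product.

The diene is a chain of four carbons, C6, C8, C1 and C7, with the double bonds C8-C6 and C7-C1 on either side of C1-C8. C6 and C7 are its methylene ends, each with two hydrogens. C1 carries one hydrogen. C8 carries the trimethylsilyl group, bonded through silicon, which puts that group on an inner carbon of the diene, next to C6, the end that bonds to C4. The alkyne has the same group at both ends: C3 and C4 each carry one cyano group and no hydrogen. The diene's two ends differ and the alkyne's two ends do not, so one ring product can be drawn, whichever way round the partners meet. At the saddle point the reacting atoms form a ring of six atoms.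

The product has a new ring of six carbons, closed by C7-C3 and C6-C4. Its double bonds are C1-C8 and C3-C4, with C6 and C7 as ring methylene groups between them.

Barriers from the separated molecules, in electronic energy, in the gas phase, on geometries optimised at B3LYP-D3(BJ)/def2-SVP. The barrier of this step: 17.7 kcal/mol at B3LYP/def2-SVP; 8.5 kcal/mol at B3LYP-D3(BJ)/def2-SVP; the move, -9.2 kcal/mol. Its class, 78 steps computed alike, has a median of -8.5 kcal/mol for that change, with eight of ten from -9.8 kcal/mol to -7.3 kcal/mol: this step lies inside that span. A next step of this class computed alike: its barrier at B3LYP/def2-SVP plus the class's median, give or take 1.3 kcal/mol, is what to expect at B3LYP-D3(BJ)/def2-SVP: it held in eight of ten or more of these steps. Tried on this step: 9.2 kcal/mol expected, 8.5 kcal/mol found at B3LYP-D3(BJ)/def2-SVP: off by 0.7 kcal/mol, inside the allowance.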